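`C[C:6](=O)[NH:8]/[C:9](C)=[CH:5]/O`

Which bonds have to be made and broken among C5, C6, N8 and C9 in `C[C:6](=O)[NH:8]/[C:9](C)=[CH:5]/O>>C[C:6](=O)[C@@:9]1(C)[C@H:5](O)[NH:8]1`? Sorted by what happens to the bonds, this step stands with steps that start from one molecule, from two public data sets, recomputed at one level, in which likewise a carbon-carbon bond forms, a carbon-nitrogen bond forms, a carbon-nitrogen bond breaks and a carbon-carbon double bond becomes a single bond. The class takes in which changing bonds share an atom and leaves out all else in a structure; in size the members go up to 10 non-hydrogen atoms.

What do you start from? You start from an open chain of eight non-hydrogen atoms, and the product is an isomer of it. C6 is the carbonyl carbon of an acetyl group, and it is bonded to N8. N8 carries one hydrogen and links C6 to C9. C9 bears a methyl group and is joined by a double bond to C5. C5 bears one hydrogen and a hydroxyl group, which makes this end of the chain an enol with an amide nitrogen on it.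

Now take the bonds one at a time. C6-C9 forms. N8-C6 breaks. N8-C5 forms. C9-C5 drops to a single bond. At the saddle point, C5, C6, N8 and C9 form a ring of four atoms.

And what is new in the product? You now have a three-membered ring of N8, C5 and C9. C9 bears the methyl and acetyl groups, C5 bears its hydrogen and hydroxyl group, and N8 bears one hydrogen. C5 and C9 are drawn as stereocentres.

The two barriers told here count from the minimum at the reactant end of the path; in this class one molecule passes through the saddle point; all at B3LYP-D3(BJ)/def2-SVP in the gas phase, the geometries and harmonic frequencies too. To the electronic barrier is added the change in zero-point energy, the energy that a molecule's vibrations keep even at absolute zero. This step's barrier is 83.7 kcal/mol in electronic energy and 81.8 kcal/mol with zero-point energy: a correction of -1.9 kcal/mol. Among 180 steps of this class the correction runs from -3.8 kcal/mol to -1.2 kcal/mol in four cases of five, with -2.0 kcal/mol as its median; the step told here lies inside that range. An estimate for a further step of the class: its electronic barrier with 2.0 kcal/mol taken off, give or take 1.8 kcal/mol; at least four counted steps in five bear that out. What the median correction gives here, 81.7 kcal/mol, misses the computed 81.8 kcal/mol by 0.1 kcal/mol: inside the margin.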